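Which bonds have to be made and broken in `N#CC[Se:5]CC#N.C1CC1[C:9](=[O:8])[O:7][OH:1]>>N#CC[Se:5](CC#N)=[O:1].C1CC1[C:9]([OH:8])=[O:7]`? Se5-O1 and H1-O8 form, O1-H1 and O1-O7 break. Read off the drawing, C9-O8 drops to a single bond and O7-C9 rises to a double bond. As drawn, from left to right, this step is an oxidation of a selenide to the selenoxide by a peracid.

What does the drawing give a careful reader to start from? Se5 carries two cyanomethyl groups, each ending in a cyano group. The peracid carries a three-membered carbon ring. O1 leaves O7 and ends on Se5, while H1 moves from O1 to O8.

That is the whole of what the structures say. They put no height on the saddle point. Before any figure for that height can be trusted, three things need answers: how high is it, from what is it counted, and in what kind of energy and at which level?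

The terms have to come first: energies are given in electronic energy at ωB97M-V/def2-TZVP//B3LYP-D3(BJ)/def2-SVP in the gas phase and a barrier is counted from the separated molecules, unless something else is named. How high, then, is the saddle point? The calculation gives a barrier of 20.9 kcal/mol above the separated molecules, in electronic energy at ωB97M-V/def2-TZVP//B3LYP-D3(BJ)/def2-SVP in the gas phase.

Is that figure tied to the level? The geometries can stay as they are while the level alone is changed. The barrier in electronic energy above the separated molecules in the gas phase, always with the saddle point and the minima on both sides as optimised at B3LYP-D3(BJ)/def2-SVP, comes to 8.9 kcal/mol at B3LYP-D3(BJ)/def2-SVP, 8.7 kcal/mol at B3LYP-D3(BJ)/6-31G(d), 9.0 kcal/mol at B3LYP-D3(BJ)/def2-TZVP, 20.2 kcal/mol at ωB97X-D/def2-TZVP and 20.9 kcal/mol at ωB97M-V/def2-TZVP.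

Each value still has to be set against the level at which the geometries were optimised. How far does each one move? Take the first comparison: from B3LYP-D3(BJ)/def2-SVP to B3LYP-D3(BJ)/6-31G(d)//B3LYP-D3(BJ)/def2-SVP the barrier, counted from the separated molecules, moves by 0.2 kcal/mol: the two values count as about the same; both barriers are in electronic energy in the gas phase. Now the second: from B3LYP-D3(BJ)/def2-SVP to B3LYP-D3(BJ)/def2-TZVP//B3LYP-D3(BJ)/def2-SVP the barrier, counted from the separated molecules, moves by 0.1 kcal/mol: the two values count as about the same; both barriers are in electronic energy in the gas phase. And the third: from B3LYP-D3(BJ)/def2-SVP to ωB97X-D/def2-TZVP//B3LYP-D3(BJ)/def2-SVP the barrier, counted from the separated molecules, rises by 11.3 kcal/mol; both barriers are in electronic energy in the gas phase.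

One question remains: where does the step lead? Its two ends are minima, and the energy between them has to be known as well. The path has a -39.0 kcal/mol reaction energy between the minima at the two ends of the path, in electronic energy at B3LYP-D3(BJ)/def2-SVP in the gas phase. The step has a -39.2 kcal/mol reaction energy between the minima at the two ends of the path, in electronic energy at ωB97M-V/def2-TZVP//B3LYP-D3(BJ)/def2-SVP in the gas phase.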